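The non-hydrogen atoms of the bonds to be made and broken carry their atom labels in the reaction `C=C(NC)[C:4](O)=[O:5].[H][H]>>C=C(NC)[CH:4](O)[OH:5]`. The class of this step gathers steps that start from two molecules, drawn from a public data set and recomputed at one level, in each of which, as here, a carbon-hydrogen bond forms, a hydrogen-oxygen bond forms, a hydrogen-hydrogen bond breaks and a carbon-oxygen double bond becomes a single bond. For the class it counts which bonds change and which of them share an atom, nothing else in the molecules; no member has more than 9 non-hydrogen atoms. C4-Ha forms at the carbon end of the carbon-oxygen double bond and O5-Hb at its oxygen end; Hb-Ha breaks, and C4-O5 drops to a single bond. One reactant is molecular hydrogen, the pair Hb and Ha joined by a single bond. The other is a neutral carboxylic acid of seven non-hydrogen atoms. Its carboxyl carbon C4 holds O5 by a double bond and a hydroxyl oxygen by a single bond. The third neighbour of C4 is an alkene carbon, which bears a methylene end through a carbon-carbon double bond and a methylamino group through its nitrogen. That nitrogen carries one methyl group and one hydrogen atom. At the saddle point C4, O5, Hb and Ha form a ring of four atoms. The product is a geminal diol: C4 now bears Ha, the hydroxyl group of the acid, the new hydroxyl group made of O5 and Hb, and the alkene carbon, all by single bonds. The two barriers told here count from the separated molecules; in this class two molecules meet at the saddle point; all at B3LYP-D3(BJ)/def2-SVP in the gas phase, the geometries and harmonic frequencies too. The energy that vibrations keep at absolute zero, the zero-point energy, differs between starting point and saddle point: that difference is added to the electronic barrier. In electronic energy the barrier is 70.4 kcal/mol, with zero-point energy 72.2 kcal/mol: this step's correction comes to +1.8 kcal/mol. 44 of this class's steps give a median correction of +1.8 kcal/mol; their middle four fifths span +1.1 kcal/mol to +3.0 kcal/mol; the step told here lies inside that range. To estimate a further step of this class, add 1.8 kcal/mol to its electronic barrier and expect to be within 1.2 kcal/mol, as for at least four in five counted steps. On this step the rule predicts 72.2 kcal/mol, the calculation finds 72.2 kcal/mol, 0.0 kcal/mol away, inside the margin.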